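`C/[CH:5]=[C:4](N)\[C:7](O)=[C:3](/N)O`

I start with the ring in which the bonds change. At the saddle point the reacting atoms C3, C7, C4 and C5 form a ring of four atoms. I read the starting material, `C/[CH:5]=[C:4](N)\[C:7](O)=[C:3](/N)O`. It is an open chain. C5 carries a methyl group and a hydrogen. C4 carries an amino group. C7 carries a hydroxyl group. C3 carries an amino group and a hydroxyl group. C5 and C3 are the two ends of the chain of four carbons, and they are not bonded to each other.

Now the product, `C[C@@H:5]1[C@:3](N)(O)[C:7](O)=[C:4]1N`. Here C3-C5 forms. That closes the chain. C7-C3 drops to a single bond. C4-C5 drops to a single bond. C7-C4 rises to a double bond. So one bond is made and three bonds change their order. The drawn product is a four-membered carbocycle with one double bond inside it.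

I fix the frame of the energies before I go on: what follows is electronic energy at B3LYP-D3(BJ)/def2-SVP in the gas phase wherever nothing else is named, with each barrier counted from the minimum at the reactant end of the path. The saddle point and the minima on both sides were optimised at B3LYP-D3(BJ)/def2-SVP. The two other levels are single points on those structures.

What is open? How high is the climb from the open chain to the saddle point? What does each other level do to that number?

I take the shifts one at a time, beginning with the same name without its added term. Here, in electronic energy in the gas phase, the change from B3LYP-D3(BJ)/def2-SVP to B3LYP/def2-SVP//B3LYP-D3(BJ)/def2-SVP moves the barrier, counted from the minimum at the reactant end of the path, by 0.2 kcal/mol, which counts as about the same.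

I commit to that and move on to the third level. There, in electronic energy in the gas phase, the change from B3LYP-D3(BJ)/def2-SVP to M06-2X/def2-TZVP//B3LYP-D3(BJ)/def2-SVP raises the barrier, counted from the minimum at the reactant end of the path, by 3.8 kcal/mol.

Now the barriers themselves, in the same order of levels. For the ring closure the calculation finds that, with the saddle point and the minima on both sides kept as optimised at B3LYP-D3(BJ)/def2-SVP, the barrier in electronic energy above the minimum at the reactant end of the path in the gas phase comes to 42.0 kcal/mol at B3LYP-D3(BJ)/def2-SVP, 42.2 kcal/mol at B3LYP/def2-SVP and 45.8 kcal/mol at M06-2X/def2-TZVP.

The reaction energies come next, again in that order. At the geometry's own level the closure has a reaction energy of 17.7 kcal/mol in electronic energy between the minima at the two ends of the path at B3LYP-D3(BJ)/def2-SVP in the gas phase. The second level yields a reaction energy of 17.1 kcal/mol in electronic energy between the minima at the two ends of the path at B3LYP/def2-SVP//B3LYP-D3(BJ)/def2-SVP in the gas phase. The third level leaves me with a reaction energy of 14.8 kcal/mol in electronic energy between the minima at the two ends of the path at M06-2X/def2-TZVP//B3LYP-D3(BJ)/def2-SVP in the gas phase.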